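Seeing `C=C(CSc1ccccc1OC)C[N@H+:10]([C@@H]1COc2ccccc2SC1)[C@@:9](Oc1ccccc1)(OC(C)(C)C)[O-:3].c1[c:7]([nH:2]ccc1)=[O:6]>>c1cccc(c1OC)SCC(C[N:10]([C@:9](OC(C)(C)C)(Oc1ccccc1)[OH:3])[C@H]1CSc2c(cccc2)OC1)=C.c1[n:2][c:7](ccc1)[OH:6]` on the board, the forecaster pictured the pyridone as a shuttle that gives with one end and takes with the other. The change drawn is a proton relay via 2-pyridone that turns a zwitterionic tetrahedral adduct into the neutral one.

Let us stay with the drawing for a moment. In the substrate, N10 carries H10 and a positive charge, and O3 on C9 carries the negative charge. C9 also bears a phenoxy group and a tert-butoxy group. The substrate has a ring of seven atoms holding one oxygen and one sulfur, and a thioether arm with a terminal methylene group. None of these groups has a bond that changes. In the pyridone, H2 sits on N2, and O6 is double-bonded to C7. Two bonds form, O3-H2 and H10-O6, and two break, N10-H10 and N2-H2. In the products, O3 carries the former H2 and O6 carries the former H10, and N10 and O3 bear no charge.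

What would somebody with only these structures say about the barrier? The forecaster reasoned that the separated charges on N10 and O3 would be poorly stabilised in the gas phase. It assumed that the partners would begin tightly bound, with short contacts from N2 to O3 and from N10 to O6. It thought that little reorganisation would be needed. The forecaster argued that a very strong base at O3 and a fairly acidic hydrogen on N2 would keep the barrier down.

And the two hydrogens? The forecaster reasoned that the two transfers would be uneven. It expected O3 to pull H2 first as the driving event. H2 should then lie close to O3 at the saddle point. Negative charge should gather on O6 and draw H10 from the ammonium. The forecaster thought that H10 would stay mostly on N10, with a short contact to O6.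

Now we turn to the calculation. The origin of both energies and geometries is the neural network potential OrbMol v2. Numbers mean gas-phase free energy (298 K, 1 atm, Grimme's treatment of low modes), measured from the reactant-side minimum; in that minimum the molecules form one complex.

How high is the climb? We have a barrier of 5.3 kcal/mol. The blind guess of 3.0 kcal/mol for the barrier ended up 2.3 kcal/mol too low. For the step as a whole we write down a 2.6 kcal/mol reaction energy, between the minima at either end, where the products lie together as one complex. A single arrangement and conformer of the partners was followed, and a lower one is not ruled out.

Next we go through the bonds one by one. GFN2-xTB supplied the Wiberg bond orders.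

We begin with the two bonds that break. In the reactants we have N10-H10 measuring 1.04 Å at the reactant end and N2-H2 measuring 1.04 Å in the path's first minimum. At the saddle point we find N10-H10 of length 1.20 Å at the saddle point and N2-H2 measuring 1.54 Å in the transition state. The same structure gives N10-H10 with a bond order of 0.54 and N2-H2 with a bond order of 0.19. Two bonds between heavy atoms belong on the board as well, and there we write C9-O3 with a bond order of 1.08 and O6-C7 with a bond order of 1.29.

That brings us to the two bonds that form. For O3-H2 the product side has an O3-H2 separation of 1.00 Å at the end of the path, and the saddle point has O3-H2 of length 1.05 Å in the transition structure. The forecast of 1.15 Å for O3-H2 turned out 0.10 Å too long. The saddle point also gives us O3-H2 with a bond order of 0.67 and H10-O6 with a bond order of 0.34. For H10-O6 the product side has an H10-O6 separation of 0.99 Å at the end of the path, and the saddle point has H10-O6 of length 1.32 Å at the transition state. The forecast of 1.45 Å for H10-O6 was 0.13 Å too long. The potential imitates ωB97M-V with def2-TZVPD. To agree with DFT on steps of this kind, the energy of the saddle point was lowered by three tenths of a kcal/mol.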